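The nitrone `CC(C)(C)[N+:6](=[CH2:1])[O-:4]` has a tert-butyl group on N6, and the same nitrogen carries O4 and the methylene carbon C1. O4 bears the formal negative charge and N6 the formal positive one, with a double bond between N6 and C1. The two ends of the dipole, C1 and O4, carry no substituent of their own; the tert-butyl group stands on the atom between them. In the alkyne `CC[C:7]#[CH:8]` the triple bond joins C7 and C8. C7 carries an ethyl group, and C8 carries a single hydrogen.

Which end of the dipole goes to which end of the triple bond? On the path named substituted carbon at carbon, drawn `CC(C)(C)[N+:6](=[CH2:1])[O-:4].CC[C:7]#[CH:8]>>CC[C:7]1=[CH:8][O:4][N:6](C(C)(C)C)[CH2:1]1`, C1-C7 forms and O4-C8 forms. The ethyl-bearing carbon is then bound to C1. On the path named substituted carbon at oxygen, drawn `CC(C)(C)[N+:6](=[CH2:1])[O-:4].CC[C:7]#[CH:8]>>CC[C:7]1=[CH:8][CH2:1][N:6](C(C)(C)C)[O:4]1`, C1-C8 forms and O4-C7 forms. The ethyl-bearing carbon is then bound to O4. Both products hold a ring of five atoms, made up of N6, O4, C1, C7 and C8, and in both C1-N6 drops to a single bond and C7-C8 drops to a double bond.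

What would the structures lead one to expect at this fork? The forecaster mistook C1 for the more nucleophilic end of the dipole, which in a nitrone is the oxygen. It reasoned that the terminal carbon C8 would be the more electrophilic end of the alkyne, probably wrongly, as an ethyl group tends to make that end the more nucleophilic one, and from these premises it expected that C1 would prefer to bond to C8. The forecaster expected that the ethyl group would stabilise positive character developing at C7 as O4 closed onto it. The forecaster argued that the other path would place the ethyl group right where the dipole carbon approached. The forecaster expected that the substituted carbon at oxygen path would have the lower barrier, and it guessed a figure for the gap between the two.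

The level is ωB97M-V/def2-TZVP//B3LYP-D3(BJ)/def2-SVP in the gas phase, the energies are given in electronic energy and a barrier is counted from the separated molecules, unless something else is named. Concerning the order of the two barriers, the blind forecast that the substituted carbon at oxygen path would have the lower barrier holds: the barrier in electronic energy above the separated molecules at ωB97M-V/def2-TZVP//B3LYP-D3(BJ)/def2-SVP in the gas phase on the substituted carbon at carbon path, 15.3 kcal/mol, is higher than that on the substituted carbon at oxygen path, 12.8 kcal/mol. The size of the gap comes next: the blind forecast of 2.0 kcal/mol for the gap by which the substituted carbon at oxygen path would lie below the other, both barriers taken in electronic energy above the separated molecules at ωB97M-V/def2-TZVP//B3LYP-D3(BJ)/def2-SVP in the gas phase, came out 0.5 kcal/mol too small, which counts as a hit.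

What do the two saddle points look like? On each path the reacting atoms form a ring of five atoms at the transition state. One optimised structure has C1-C7 at 2.15 Å and O4-C8 at 2.11 Å at the transition state of the substituted carbon at carbon path, and the other has C1-C8 at 2.15 Å and O4-C7 at 2.17 Å at the transition state of the substituted carbon at oxygen path.

By bond order is meant the Wiberg bond order in the IAO basis, at B3LYP-D3(BJ)/def2-SVP. On how far the two paths have come, the transition state is early in both paths. The two paths are about the same in the mean share of their change in bond order that the two forming bonds have made and the synchronicity, all at the transition state.

Now the fork itself. Set side by side, the barrier in electronic energy above the separated molecules at ωB97M-V/def2-TZVP//B3LYP-D3(BJ)/def2-SVP in the gas phase of the substituted carbon at carbon path lies 2.5 kcal/mol above that of the substituted carbon at oxygen path. The substituted carbon at oxygen path is favoured over the substituted carbon at carbon path, of the paths computed.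

Where do the two paths end? For the products `CCC1=CON(C(C)(C)C)C1` and `CCC1=CCN(C(C)(C)C)O1`, the reaction energy in electronic energy between the separate, relaxed molecules of the two sides at ωB97M-V/def2-TZVP//B3LYP-D3(BJ)/def2-SVP in the gas phase on the substituted carbon at carbon path, -47.6 kcal/mol, is higher than that on the substituted carbon at oxygen path, -51.2 kcal/mol.

How do the two barriers read at the level that supplied the geometries? The barrier in electronic energy above the separated molecules at B3LYP-D3(BJ)/def2-SVP in the gas phase on the substituted carbon at carbon path, 10.2 kcal/mol, is higher than that on the substituted carbon at oxygen path, 7.9 kcal/mol.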